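I write the step down as drawn: `C1C[N+:5]([O-:9])=[CH:8]C1.C1C[C:6](=[O:7])C1>>C1C[N:5]2[O:9][C:6]3(CCC3)[O:7][C@@H:8]2C1`. Now I read the groups around the reacting atoms. In `[O-:9][N+:5]1=[CH:8]CCC1`, N5 carries a positive formal charge and O9, bonded to it, carries a negative one. C8 is double-bonded to N5 and bears one hydrogen. N5 and C8 both belong to a five-membered ring, and the other three ring atoms are methylene carbons. One of these flanks N5, and one flanks C8. In `[O:7]=[C:6]1CCC1`, C6 sits in a four-membered ring with three methylene carbons. Two of them flank C6. O7 is double-bonded to C6, and C6 bears no hydrogen.

As drawn, from left to right, this step is a 1,3-dipolar cycloaddition of a nitrone to a carbonyl group.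

Now the bonds. C8-O7 forms. O9-C6 forms. That makes two new bonds, each from an oxygen to a carbon. C8-N5 drops to a single bond. O7-C6 drops to a single bond too. I check this against `C1C[C@H:8]2[O:7][C:6]3(CCC3)[O:9][N:5]2C1`, which carries no formal charges. Its new five-membered ring runs N5, O9, C6, O7, C8 and back to N5. O9 stays on N5. C6 is now a spiro atom, shared by the new ring and the four-membered ring. N5 and C8 are shared by the new ring and the old five-membered ring. The map is done. I move on to numbers.

I fix the terms once: energies are given in electronic energy at B3LYP-D3(BJ)/def2-SVP in the gas phase, unless something else is named, and a barrier is counted from the complex of the two partners. Also, the bond orders are of Wiberg's kind, in the IAO basis. The path has a single stage. I follow it from the reactant end.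

Partway along, how far apart are C8 and O7, and O9 and C6? At 50% of the stretch of the path in which the bonds change the electronic energy at B3LYP-D3(BJ)/def2-SVP in the gas phase is 16.4 kcal/mol above the complex of the two partners, with C8-O7 at 2.06 Å (bond order 0.25), O9-C6 at 1.91 Å (0.40).

Next I need the top. How high is it? The calculation finds a barrier of 17.5 kcal/mol in electronic energy above the complex of the two partners at B3LYP-D3(BJ)/def2-SVP in the gas phase. Beside it stands a barrier of 15.9 kcal/mol in electronic energy above the complex of the two partners at ωB97M-V/def2-TZVP//B3LYP-D3(BJ)/def2-SVP in the gas phase.

Where does the transition state lie? The transition state lies at 60% of the stretch of the path in which the bonds change.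

And how far have the bond changes come at that point? Judged by how far the bond changes have come at the transition state, 47% on average (under 40% early, over 60% late), the transition state is central; the per cent of the stretch says where it lies on the way, which is another measure.

Then I look at C8-O7 and O9-C6 again. At 99% of the stretch of the path in which the bonds change the electronic energy at B3LYP-D3(BJ)/def2-SVP in the gas phase is 0.4 kcal/mol above the complex of the two partners, with C8-O7 at 1.48 Å (bond order 0.87), O9-C6 at 1.47 Å (0.88). At 99% of that stretch the path is not yet at its end: the energy there lies 4.1 kcal/mol above the minimum at the product end of the path. For the step as a whole, the calculation puts down a reaction energy in electronic energy between the minima at the two ends of the path at B3LYP-D3(BJ)/def2-SVP in the gas phase that comes to -3.7 kcal/mol.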